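The bonds to be made and broken are read from the labels of `C[C:9](=O)[O:8]/[C:1](C)=[CH:4]\[C:2](C)=[N:7]\c1ccoc1>>C[C:9](=O)[N:7](c1ccoc1)/[C:2](C)=[CH:4]\[C:1](C)=[O:8]`: N7-C9 forms and O8-C9 breaks. The step drawn here, read from left to right, is a 1,5-shift of an acyl group from oxygen to nitrogen. The reactant is an enol ester of acetic acid that also carries an imine. O8 joins the acetyl carbon C9 to C1; C1 bears a methyl group and a double bond to the methine carbon C4, and C4 is singly bonded to C2. C2 bears a second methyl group and a double bond to N7, and N7 carries a furan ring through a ring carbon that has no bond to the ring oxygen. As drawn, O8 and C2 stand cis across the C1-C4 double bond. The chain O8, C1, C4, C2, N7 has five atoms, with O8 and N7 at its ends. C9 bears a methyl group and a doubly bonded oxygen, and it passes from O8 to N7. In the product N7 is a three-connected nitrogen bearing the acetyl group, the furan ring and C2. C1-O8 rises to a double bond and C4-C1 drops to a single bond; C1 is then a ketone carbon. C2-C4 rises to a double bond and N7-C2 drops to a single bond, and N7 and C1 stand cis across the new C2-C4 double bond. Neither structure carries a formal charge, and the two are isomers. Every barrier is taken from the reactant at its lowest located minimum; the geometries are those optimised in the gas phase, and a solvent model enters by single-point energies on them; barriers are told in electronic energy, at B3LYP-D3(BJ)/def2-SVP. From the gas phase to a conductor-like polarizable continuum model of toluene this step's barrier goes from 7.2 kcal/mol to 6.7 kcal/mol: the change of medium shifts the barrier by -0.5 kcal/mol. Taking the 155 counted steps of the class together, the shift of the barrier has -0.9 kcal/mol as its median and -1.5 kcal/mol to -0.2 kcal/mol as the span of eight in ten; this step, itself counted, lies within that span. For a further step that belongs to this class, the class's rule gives that step's barrier in the conductor-like model of toluene as the one in the gas phase less 0.9 kcal/mol; the margin that goes with the estimate is 0.7 kcal/mol, the farthest that the span runs from its median; the margin takes up the spread of the shift: how near a continuum model comes to a real solvent is another matter; the margin of this class is larger than half of its median shift (0.7 kcal/mol against 0.9 kcal/mol): in eight of ten counted steps the barrier shifts the same way, by -1.5 kcal/mol at one end and -0.2 kcal/mol at the other. With this step's own numbers the rule reads 7.2 kcal/mol less 0.9 kcal/mol, or 6.3 kcal/mol; in the conductor-like model of toluene the calculation finds 6.7 kcal/mol; the two lie 0.4 kcal/mol apart, inside the margin; had nothing been taken off, 0.5 kcal/mol would lie between the two.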